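`[CH:2]#[CH:9].Brc1ccc(O[BH:5]Oc2ccc(Br)cc2)cc1`

Take the bonds to be made and broken, C2-B5, C9-H5 and B5-H5, and find them in this drawing: `[CH:2]#[CH:9].Brc1ccc(O[BH:5]Oc2ccc(Br)cc2)cc1>>Brc1ccc(O[B:5](Oc2ccc(Br)cc2)[CH:2]=[CH2:9])cc1`. The step drawn here, read from left to right, is a hydroboration of an alkyne by a free monomeric borane, boron and hydrogen adding to one side over four centres.

What stands on the left? You have two molecules. One is ethyne, `[CH:2]#[CH:9]`: C2 and C9 are joined by a triple bond, and each carbon carries one hydrogen of its own. The other is the borane `Brc1ccc(O[BH:5]Oc2ccc(Br)cc2)cc1`. Its boron, B5, holds H5 and two oxygen atoms; each oxygen is bonded to a benzene ring, and each ring carries a bromine para to that oxygen. Which carbon does the boron take? Nothing in ethyne tells C2 from C9 except the labels, and the drawing gives boron to C2.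

And what stands on the right? You have one molecule, `[CH2:9]=[CH:2][B:5](Oc1ccc(Br)cc1)Oc1ccc(Br)cc1`, a vinylborane. C2-B5 forms, and B5 holds C2 in the place of H5, with the two oxygen atoms as its other neighbours. B5-H5 breaks: H5 passes from B5 to C9, and C9-H5 forms. What does that make of the two carbons? C2 bears B5, its own hydrogen and C9. C9 is a methylene end, with its own hydrogen and the former H5. The bond C2-C9, triple on the left, is drawn double on the right.

Reaction energies are differences between the separate, relaxed molecules of the two sides; the two levels differ in how the energy is computed, not in the structures: the geometries are those of B3LYP-D3(BJ)/def2-SVP; the comparison is of electronic energies in the gas phase. For this step the calculation gives a reaction energy of -44.0 kcal/mol at B3LYP/def2-SVP and of -55.8 kcal/mol at B3LYP-D3(BJ)/def2-SVP: a shift of -11.8 kcal/mol. In this class, with 104 steps counted, the median shift is -5.3 kcal/mol, with eight of ten between -8.0 kcal/mol and -4.2 kcal/mol; this step is among those counted and lies under that span. For a further step of this class, the class's rule gives that step's reaction energy at B3LYP-D3(BJ)/def2-SVP as the one at B3LYP/def2-SVP less 5.3 kcal/mol; 2.7 kcal/mol is the margin, that span's farthest reach from its median; that margin is on the change of level alone. Applied to this step, the rule turns -44.0 kcal/mol into -49.3 kcal/mol (less 5.3 kcal/mol); the value computed at B3LYP-D3(BJ)/def2-SVP is -55.8 kcal/mol; the two values lie 6.5 kcal/mol apart, outside the margin.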